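Notes on one pair of reactions.

The 4-nitrophenyl member: `C[C:2](=[CH2:6])[CH-:8][N+:7](c1ccc([N+](=O)[O-])cc1)=[CH2:4]>>C[C:2]1=[CH:8][N:7](c2ccc([N+](=O)[O-])cc2)[CH2:4][CH2:6]1`

The 4-methoxyphenyl member: `COc1ccc([N+:7]([CH-:8][C:2](C)=[CH2:6])=[CH2:4])cc1>>COc1ccc([N:7]2[CH:8]=[C:2](C)[CH2:6][CH2:4]2)cc1`

One class holds both reactions shown: taken from left to right as drawn, either one is a 1,5-electrocyclisation of a C-vinyl azomethine ylide.

One swap separates the two: the aryl group on N7 carries a nitro group in the 4-nitrophenyl member and a methoxy group in the 4-methoxyphenyl member. Everything else I note here goes for both members. On the left-hand side stands an open chain with a formal plus charge on N7 and a formal minus charge on C8. N7 is double-bonded to the methylene carbon C4 and single-bonded to C8. C8 is joined to C2, which carries a methyl group and a double bond to the methylene carbon C6. The right-hand side is a five-membered ring with one nitrogen in it. The one new bond is C4-C6, and it closes that ring. No bond is gone outright: C8-C2 rises to a double bond, N7-C4 drops to a single bond, and C2-C6 drops to a single bond. The formal charges on N7 and C8 are gone on the right-hand side. On each side the aryl group stands directly on N7, an atom whose bonds change. The nitro or methoxy group sits further off, at the para position of that aryl ring.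

The structures of reactants and products were optimised once, at B3LYP-D3(BJ)/def2-SVP, and both levels use them; gas phase and electronic energy are common to the four reaction energies; which member has the lower, that is the more negative, reaction energy is said only for differences above 1.0 kcal/mol; for both members the reaction energy is taken between the reactant and the product, each at its lowest located minimum, right-hand side less left-hand side.

The 4-nitrophenyl member has a reaction energy of -51.1 kcal/mol at B3LYP/def2-SVP, the 4-methoxyphenyl member one of -43.3 kcal/mol, so that the 4-nitrophenyl member lies 7.8 kcal/mol lower.

The reaction energies at B3LYP-D3(BJ)/def2-SVP are -50.9 kcal/mol (the 4-nitrophenyl member) and -43.1 kcal/mol (the 4-methoxyphenyl member); the difference comes to 7.8 kcal/mol, and the lower value belongs to the 4-nitrophenyl member.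

The difference, the 4-methoxyphenyl member's reaction energy less the 4-nitrophenyl member's, is itself a reaction energy: that of a formal exchange, the 4-methoxyphenyl member's reaction run forwards and the 4-nitrophenyl member's run backwards.

The 4-nitrophenyl member's reaction energy shifts by +0.2 kcal/mol between B3LYP/def2-SVP and B3LYP-D3(BJ)/def2-SVP; the 4-methoxyphenyl member's shifts by +0.2 kcal/mol; the difference is +7.8 kcal/mol both times: unchanged to the tenth.

Within the class (154 counted pairs from 112 reactions), a pair's difference changes by a median of 0.2 kcal/mol, against 0.6 kcal/mol for a reaction energy alone, both as sizes; in eight pairs out of ten the change is 0.8 kcal/mol or less; a lower member is named at B3LYP/def2-SVP in 129 pairs; at B3LYP-D3(BJ)/def2-SVP that member stays lower in 126, gives way in none, and the call is too close in 3; this pair is one of the pairs counted for the class.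

Looking ahead to the next pair of this class, carry the difference at B3LYP/def2-SVP over unchanged; eight times out of ten the difference at B3LYP-D3(BJ)/def2-SVP lies within 0.8 kcal/mol of that; the lower member stays the lower in 126 of 129 pairs that can be ranked; one reaction energy alone shifts by 0.6 kcal/mol in the median, at least double the 0.2 kcal/mol of a difference; agreement between the two settings is counted; the accuracy of either level is a separate matter.

In this pair the difference is the same to the tenth at both settings, within the rule's 0.8 kcal/mol; the 4-nitrophenyl member stays the lower member, at B3LYP/def2-SVP and at B3LYP-D3(BJ)/def2-SVP.

How often such an estimate holds was counted on some computed cases of the class; for further cases it may hold less often.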